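`O=C(N[C@@H]1[C@@H](CC(=C[C@H]1OC(C)C)[C:8](=O)[O-:7])C=C)C.Fc1ccc([CH2:3][Br:2])cc1`

Two bonds are on our board, O7-C3 and C3-Br2, and this is the step that holds them: `O=C(N[C@@H]1[C@@H](CC(=C[C@H]1OC(C)C)[C:8](=O)[O-:7])C=C)C.Fc1ccc([CH2:3][Br:2])cc1>>[C@@H]1(NC(=O)C)[C@@H](CC([C:8](=O)[O:7][CH2:3]c2ccc(cc2)F)=C[C@H]1OC(C)C)C=C.[Br-:2]`. O7-C3 forms and C3-Br2 breaks. What happens here is a substitution of halide by a carboxylate.

What sits around these atoms? C3 is a methylene carbon, bonded to Br2 and to a benzene ring that bears fluorine para to it. O7 is an anionic oxygen of the carboxylate group, and C8 stands on a carbon of the ring double bond in the substrate. That ring has six members and also bears a vinyl group, an isopropoxy group and an acetamido group.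

Let us put our questions in plain view. What lengths do we hold the two bonds against? For reference, the computation gives a C3-Br2 distance of 1.98 Å at the start of the path, and beside it an O7-C3 distance of 1.45 Å at the product end. How long are these bonds at the transition state, and what angle do the three atoms make there? The optimised structure has lengths of 2.07 Å for O7-C3 and 2.45 Å for C3-Br2 at the saddle point, with an angle O7-C3-Br2 of 166° in the transition state.

Now we want a measure of bonding in that same structure: GFN2-xTB gave the Wiberg bond orders and the charges. How far has each of the two bonds changed? For the two drawn changes, we have an O7-C3 bond order of 0.28 in the transition structure and a C3-Br2 bond order of 0.50. The drawn step also turns a carboxylate oxygen into an ester oxygen, and O7 remains bonded to C8. What does that bond look like here? The same structure carries a C8-O7 bond order of 1.40.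

Which partner gives charge to which? The substrate has given up charge at the transition state, and the fluorobenzyl bromide has taken up charge at the transition state.

That leaves the question of height. What is the barrier? The neural network potential OrbMol v2 gave energies and structures. For the energy we need here, the measure is gas-phase electronic energy, from the two partners' complex, unless noted. The calculation finds a 12.7 kcal/mol barrier. The barrier belongs to one starting conformer. The potential stands in for ωB97M-V/def2-TZVPD.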